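What happens when this azimine meets this alkene, and how high is the barrier?

Let us read the groups at the reacting atoms straight off the reaction as drawn: `C/[N:2]=[N+:4](\C)[N-:7]C(=O)C(F)(F)F.N#CC[CH:1]=[CH2:9]>>C[N:2]1[N:4](C)[N:7](C(=O)C(F)(F)F)[CH2:9][C@H:1]1CC#N`. As drawn, from left to right, this step is a 1,3-dipolar cycloaddition of an azimine to an alkene.

Take the azimine. Three nitrogen atoms stand in a chain, with N4 in the middle between N2 and N7. N2 carries a methyl group and is drawn with a double bond to N4. N4 carries a second methyl group and the formal positive charge. N7, at the other end of the chain, carries the formal negative charge and a trifluoroacetyl group, whose carbonyl carbon is bonded directly to N7.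

Now the alkene. Its double bond lies between C1 and C9, at the end of the carbon chain. C9 is a methylene end with two hydrogens. C1 has one hydrogen and a cyanomethyl group, which places the cyano group one carbon away from C1.

Next, the bonds. Two bonds form in this step: N2-C1 joins the methyl-bearing end of the nitrogen chain to the substituted alkene carbon, and N7-C9 joins the acylated end to the methylene end. In the same step, N2-N4 drops to a single bond, and C1-C9 drops to a single bond. The shape of the transition state is endo.

The product has a new saturated five-membered ring of N2, N4, N7, C9 and C1, and the formal charges are gone. C1 now bears the cyanomethyl group at a defined stereocentre.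

On geometries from B3LYP-D3(BJ)/def2-SVP throughout: electronic energies in the gas phase, with barriers from the separated molecules. The barrier of this step: 14.7 kcal/mol at B3LYP/def2-SVP; 4.5 kcal/mol at B3LYP-D3(BJ)/def2-SVP; the move, -10.2 kcal/mol. Over 154 steps of the class, computed alike, that change has a median of -10.3 kcal/mol; its middle eight tenths run from -11.6 kcal/mol to -8.5 kcal/mol: this step lies inside that span. In eight of ten or more of these steps the class's median, added to the barrier at B3LYP/def2-SVP, gave the barrier at B3LYP-D3(BJ)/def2-SVP to within 1.8 kcal/mol: on a next step of the class computed alike allow for that much. Held against this step: the sum, 4.4 kcal/mol, lies 0.1 kcal/mol from the barrier at B3LYP-D3(BJ)/def2-SVP, 4.5 kcal/mol: inside the allowance. B3LYP-D3(BJ)/def2-SVP puts this step's barrier too low: on the same geometries ωB97M-V/def2-TZVP gives 14.0 kcal/mol.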